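The forecaster could see the structures and the bonds that change. It could see no number of the calculation. I take the same view and begin with the drawing: `c1(CSc2n[c:9](ccn2)[Cl:5])cc2c(cccc2)cc1.c1cccc[c:6]1[O-:3]>>[Cl-:5].c1cc[c:6](cc1)[O:3][c:9]1ccnc(SCc2ccc3c(c2)cccc3)n1`.

I read it atom by atom. O3 carries the negative charge of the phenoxide and is bonded to C6. C9 belongs to a six-membered ring with two nitrogens. C9 bears Cl5. One ring nitrogen is bonded to C9. The carbon between the two nitrogens carries the sulfur, and the sulfur carries a naphthylmethyl group. C9-O3 forms. Cl5-C9 breaks. What happens here is an attack by an anion at a halogen-bearing aromatic carbon.

Now I follow the forecaster. It thought the phenoxide was a delocalised and fairly weak nucleophile. The forecaster reasoned that C9-O3 had to be well developed before enough charge could flow into the ring. The forecaster expected this new bond to be clearly longer at the saddle point than the final ether bond. The forecaster reasoned that the loss of chlorine was coupled to the attack. It expected Cl5-C9 to be clearly stretched at the saddle point, since the ring should keep much of the charge. The forecaster argued that contacts between the two partners in the gas phase would raise the apparent cost. It reasoned that the phenoxide would not be deactivated in the gas phase. It thought both ring nitrogens could carry negative charge. The forecaster concluded with one figure for the barrier and one length for each bond.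

Now I need energies. Barriers start from the complex of the two partners, in gas-phase electronic energy. Energies and geometries are those of a neural network potential, OrbMol v2. This step carries a reaction energy that comes to -30.5 kcal/mol from the first minimum to the last, where the products remain together as one complex. Its climb comes out as a 6.5 kcal/mol barrier. The blind forecast of 13.0 kcal/mol for the barrier was 6.5 kcal/mol too high. The barrier counts from one arrangement and conformer of the partners, and a lower one may exist.

Next I look inside the saddle point. The charges and the Wiberg bond orders come from GFN2-xTB. The saddle point shows a bond order of 0.42 for C9-O3 at the saddle and a bond order of 0.89 for Cl5-C9. Next to them I put a bond order of 1.21 for C6-O3. I check the two partners as well: the phenoxide has given up electron density at the transition state, and the substrate has taken up electron density at the saddle point.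

Now the lengths, bond by bond. I anchor the new bond with C9-O3 measuring 1.35 Å at the path's end. Then comes C9-O3 at 1.87 Å at the saddle point. The forecast of 1.85 Å for C9-O3 was 0.02 Å too short. The breaking bond gets the same two readings. Its reference is Cl5-C9 at 1.74 Å at the path's reactant end. Beside it stands Cl5-C9 at 1.79 Å in the transition structure. The guess of 2.12 Å for Cl5-C9 was 0.33 Å too long. The potential stands in for ωB97M-V/def2-TZVPD. A fit to DFT on like steps lowered the energy of the saddle point by three tenths of a kcal/mol.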